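`C[C:1]1=[C:7](CC#N)[CH2:4][S:8](=O)(=O)[CH2:3]1`

Two bonds have to break in this step, C4-S8 and C3-S8, and each of them ties the sulfur atom S8 to a ring methylene carbon. The ring of `C[C:1]1=[C:7](CC#N)[CH2:4][S:8](=O)(=O)[CH2:3]1` has five atoms. C1 carries the methyl group, C7 carries the cyanomethyl group, and S8 carries two oxygens. Nothing new is joined, and the carbon skeleton stays connected as it was. C4-C7 rises to a double bond, C1-C3 rises to a double bond, and C7-C1 drops to a single bond. The products are the diene `C=C(C)C(=C)CC#N` and `O=S=O`.

How high is the saddle point that connects these structures? From which minimum is that height counted, and how far does the figure move when the level of theory or the surrounding medium is exchanged?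

A number needs its terms stated. What follows is electronic energy at ωB97M-V/def2-TZVP on geometries from B3LYP-D3(BJ)/def2-SVP in the gas phase wherever nothing else is named, with each barrier counted from the reactant at its lowest located minimum. The loss of `O=S=O` from `CC1=C(CC#N)CS(=O)(=O)C1` comes with a barrier of 34.8 kcal/mol in electronic energy above the reactant at its lowest located minimum at ωB97M-V/def2-TZVP//B3LYP-D3(BJ)/def2-SVP in the gas phase.

The step starts from one molecule, so there are no separated partners and no complex to weigh against each other. The path from the saddle point toward the reactant ends in a minimum, and that minimum is a starting point of its own. Counted from there, the calculation arrives at a barrier of 34.7 kcal/mol in electronic energy above the minimum at the reactant end of the path at ωB97M-V/def2-TZVP//B3LYP-D3(BJ)/def2-SVP in the gas phase.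

The level of theory comes next. Keeping the structures of the saddle point and of the minima on both sides as B3LYP-D3(BJ)/def2-SVP gave them, the barrier in electronic energy above the reactant at its lowest located minimum in the gas phase is 21.0 kcal/mol at B3LYP-D3(BJ)/def2-SVP, 26.8 kcal/mol at B3LYP-D3(BJ)/def2-TZVP, 30.7 kcal/mol at M06-2X/6-31G(d), 28.5 kcal/mol at PBE0-D3(BJ)/def2-SVP and 34.8 kcal/mol at ωB97M-V/def2-TZVP. Three of these levels can be set beside the one that supplied the geometries, one at a time. The calculation has it that in electronic energy in the gas phase, the change from B3LYP-D3(BJ)/def2-SVP to B3LYP-D3(BJ)/def2-TZVP//B3LYP-D3(BJ)/def2-SVP raises the barrier, counted from the reactant at its lowest located minimum, by 5.8 kcal/mol. Likewise, in electronic energy in the gas phase, the change from B3LYP-D3(BJ)/def2-SVP to M06-2X/6-31G(d)//B3LYP-D3(BJ)/def2-SVP raises the barrier, counted from the reactant at its lowest located minimum, by 9.7 kcal/mol. In the same comparison, in electronic energy in the gas phase, the change from B3LYP-D3(BJ)/def2-SVP to PBE0-D3(BJ)/def2-SVP//B3LYP-D3(BJ)/def2-SVP raises the barrier, counted from the reactant at its lowest located minimum, by 7.5 kcal/mol.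

The surrounding medium comes last. Two solvents enter, each through two continuum models. Taking the first of them, going from the gas phase to a conductor-like polarizable continuum model of toluene at B3LYP-D3(BJ)/def2-SVP, in electronic energy, raises the barrier, counted from the reactant at its lowest located minimum, by 1.2 kcal/mol. With the second model of that solvent, going from the gas phase to the SMD (solvation model based on density) continuum model of toluene at B3LYP-D3(BJ)/def2-SVP, in electronic energy, raises the barrier, counted from the reactant at its lowest located minimum, by 1.5 kcal/mol. The other solvent follows, and going from the gas phase to a conductor-like polarizable continuum model of acetonitrile at B3LYP-D3(BJ)/def2-SVP, in electronic energy, raises the barrier, counted from the reactant at its lowest located minimum, by 2.1 kcal/mol. With its second model, going from the gas phase to the SMD (solvation model based on density) continuum model of acetonitrile at B3LYP-D3(BJ)/def2-SVP, in electronic energy, raises the barrier, counted from the reactant at its lowest located minimum, by 2.4 kcal/mol.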